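Question: for the fragmentation of `CNC(N)C(C)O` into `C=[NH+][CH-]N` and `CCO`, how high is the barrier, how long are the two bonds to the migrating hydrogen at the transition state, and where on the path does that transition state lie?

The forecaster pictured a cyclic hydrogen shift coupled to a fragmentation. It reasoned that the electrons released on the methyl side would go into a double bond from nitrogen to the methyl carbon, and it reasoned that this would leave a positive nitrogen next to a negative carbon. To the forecaster the carbon-carbon bond to be cut was an unactivated single bond between two saturated carbons. It thought that the hydrogen to be moved was an ordinary methyl hydrogen. The forecaster argued that the hydroxyl group and the amino group would each help somewhat, but it judged that this help would not pay for building separated charges with no medium around them. The barrier was expected to be very high for these reasons. The forecaster assumed that the reaction would cost a great deal of energy, and it inferred that the transition state should look like the products. The migrating hydrogen was expected to lie between the two carbons and closer to its new partner than to its old one. Both partial bonds to it were expected to be stretched beyond ordinary carbon-hydrogen bonds. The transition state was expected to be late.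

Now the structures themselves. In the labelled reaction `C[CH:2](O)[CH:6](N)[NH:3][CH3:8]>>N[CH-:6][NH+:3]=[CH2:8].C[CH2:2]O`, the methyl carbon C8 is bonded to the nitrogen N3, N3 to C6, and C6 to the carbinol carbon C2. The hydrogen H8 begins on C8. Three bonds are made or cut as drawn: C8-H8 breaks, C6-C2 breaks, and C2-H8 forms. The reacting atoms C8, N3, C6, C2 and H8 make up a ring of five atoms at the transition state. In the product `N[CH-:6][NH+:3]=[CH2:8]` the nitrogen N3 carries a formal positive charge and C6 a formal negative one, while C2 leaves with H8 as part of `C[CH2:2]O`.

The hydrogen comes first in the geometry. At the outset the calculation gives a C8-H8 distance of 1.12 Å at the reactant end of the path. At the saddle point it gives a C8-H8 distance of 1.34 Å at the transition state. On this length: the forecast of 1.45 Å for C8-H8 was 0.11 Å too long, which counts as a hit. The new bond to the carbinol carbon is the next to ask about, and for it the calculation gives a C2-H8 distance of 1.50 Å, against a C2-H8 distance of 1.11 Å at the product end of the path. On this length: the blind forecast of 1.38 Å for C2-H8 at the transition state was 0.12 Å too short, which counts as a hit. The guess that the hydrogen would lie closer to its new partner does not hold, however: H8 is still closer to C8 than to C2. The carbon-carbon bond goes from a C6-C2 distance of 1.56 Å at the reactant end of the path to a C6-C2 distance of 2.63 Å at the transition state. The saddle point has a single imaginary frequency of 1192i cm-1. About the motion in that mode, of the stretching of the three forming and breaking bonds in the imaginary mode, C2-H8 makes up 54%, and of the stretching of the three forming and breaking bonds in the imaginary mode, C8-H8 makes up 46%.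

Next comes the cost of reaching this geometry. A word on convention: energies are given in electronic energy at ωB97M-V/def2-TZVP//B3LYP-D3(BJ)/def2-SVP in the gas phase, unless something else is named, and a barrier is counted from the minimum at the reactant end of the path. The calculation finds a reaction energy in electronic energy between the minima at the two ends of the path at ωB97M-V/def2-TZVP//B3LYP-D3(BJ)/def2-SVP in the gas phase that comes to 45.2 kcal/mol. For the climb to the saddle point it finds a 77.4 kcal/mol barrier in electronic energy above the minimum at the reactant end of the path at ωB97M-V/def2-TZVP//B3LYP-D3(BJ)/def2-SVP in the gas phase. On the barrier: the blind forecast of 62.0 kcal/mol for the barrier in electronic energy above the minimum at the reactant end of the path at ωB97M-V/def2-TZVP//B3LYP-D3(BJ)/def2-SVP in the gas phase was 15.4 kcal/mol too low.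

The remaining question is how far the bonds have come when the top is reached. Here by bond order is meant the Wiberg bond order in the IAO basis, by charge the IAO charge, at B3LYP-D3(BJ)/def2-SVP. For the hydrogen's old bond, C8-H8 has made 42% of its change in bond order at the transition state, and for its new one, C2-H8 has made 43% of its change in bond order. For the carbon-carbon bond, C6-C2 has made 75% of its change in bond order. The calculation also gives a C6-N3 bond order of 1.36. Over the whole set, on average the three forming and breaking bonds stand at 54% of their change in bond order. On the position of the transition state: the blind forecast that the transition state would be late does not hold: the transition state is central.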